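`[H]/N=[C:9]([O:4]O)/[CH:7]=[CH:2]\C`

The ring of four reacting atoms at the saddle point runs through C9, C7, C2 and O4, and it belongs to the reaction `[H]/N=[C:9]([O:4]O)/[CH:7]=[CH:2]\C>>C[CH:2]([O:4]O)[CH:7]=[C:9]=N`. In this step a carbon-oxygen bond forms, a carbon-oxygen bond breaks, a carbon-carbon single bond becomes a double bond and a carbon-carbon double bond becomes a single bond; the steps of its class, steps that start from one molecule, taken from two public data sets and computed anew, all share this pattern of bonds between the same elements. In the steps of one class the same bonds change and the same ones share an atom; the members have at most 10 non-hydrogen atoms. The reactant is an uncharged open chain with a backbone of four carbons: a methyl group, C2, C7 and C9. C9 is the carbon of an imine, with a double bond to a nitrogen that bears one hydrogen. C9 also carries a hydroperoxy group, attached through O4, whose terminal oxygen bears a hydrogen, and a single bond joins C9 to C7. C7 bears one hydrogen and has a double bond to C2, which bears one hydrogen and the methyl group. O4 and C2 stand at the two ends of a row of three bonds that passes through C9 and C7. Between these two ends C2-O4 forms, while C9-O4 breaks. In the same step C7-C2 drops to a single bond and C9-C7 rises to a double bond. In the product C2 bears the hydroperoxy group beside its methyl group and hydrogen, and C9 has two double bonds, one to C7 and one to the nitrogen, in a cumulated chain. The two barriers are taken from the minimum at the reactant end of the path; one level serves throughout, B3LYP-D3(BJ)/def2-SVP, for geometries and harmonic frequencies too; free energies are for an ideal gas at 1 atm, 298.15 K; in this class one molecule passes through the saddle point. A free energy of activation holds more than the electronic barrier: the changes in zero-point energy and thermal enthalpy, and the entropy change times minus the temperature. -1.8 kcal/mol: that is the correction of this step, whose barrier is 58.3 kcal/mol in electronic energy and 56.5 kcal/mol in free energy. In the 284 steps counted for this class the median correction is -2.2 kcal/mol, four in five from -3.3 kcal/mol to -0.7 kcal/mol; this step's correction lies inside that range. To estimate a further step of this class, take 2.2 kcal/mol off its electronic barrier and expect to be within 1.5 kcal/mol, as for at least four in five counted steps. The rule's answer for this step is 56.1 kcal/mol, the calculated barrier 56.5 kcal/mol; they part by 0.4 kcal/mol: inside the margin.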